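I start where I start with any scheme, with the drawing: `CC(=O)OC[C:8]1=[CH:7][C@H:6]([B:1](C)C)[CH:4]=[CH:5]1>>CC(=O)OC[C:8]1=[CH:5][C@@H:4]([B:1](C)C)[CH:6]=[CH:7]1`. On the left, B1 sits on C6 and carries two methyl groups, and C6 also keeps one hydrogen. The ring as drawn has five carbon atoms. C6 has two ring neighbours, C7 and C4, and C4 is doubly bonded to C5. The ester side chain stands on C8, which is bonded to C7 and C5 on both sides of the drawing. On the right, B1 sits on C4, the next ring carbon along. So B1-C4 forms and B1-C6 breaks. The double bonds have to move as well: C6-C7 rises to a double bond, C5-C8 rises to a double bond, C4-C5 drops to a single bond and C8-C7 drops to a single bond.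

As drawn, from left to right, this step is a [1,5]-sigmatropic shift of a boryl group around a cyclopentadiene ring. The two sides of this step are mirror images of one molecule, which a drawing without stereo marks does not show: the step is degenerate.

What I want from the calculation is a barrier, and a barrier comes with strings attached. How high is it? Counted from where? Does the figure move when the method changes, and does it move when a solvent goes in?

The convention has to come ahead of any figure. Unless something else is named, an energy here is an electronic energy at ωB97M-V/def2-TZVP on geometries from B3LYP-D3(BJ)/def2-SVP in the gas phase, and a barrier is counted from the reactant at its lowest located minimum. For this step the calculation gives a barrier of 3.2 kcal/mol in electronic energy above the reactant at its lowest located minimum at ωB97M-V/def2-TZVP//B3LYP-D3(BJ)/def2-SVP in the gas phase.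

The count can also start at the minimum sitting at the reactant end of the path, which is a starting point of its own. From there the calculation arrives at a barrier of 3.2 kcal/mol in electronic energy above the minimum at the reactant end of the path at ωB97M-V/def2-TZVP//B3LYP-D3(BJ)/def2-SVP in the gas phase.

Now keep the geometries and swap the method, the part of a computational paper I tend to skim. The barrier in electronic energy above the reactant at its lowest located minimum in the gas phase, always with the saddle point and the minima on both sides as optimised at B3LYP-D3(BJ)/def2-SVP, comes to 3.6 kcal/mol at B3LYP-D3(BJ)/def2-SVP, 2.3 kcal/mol at M06-2X/6-311+G(d,p), 1.4 kcal/mol at M06-2X/6-31G(d), 2.2 kcal/mol at M06-2X/def2-TZVP and 3.2 kcal/mol at ωB97M-V/def2-TZVP.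

Each of these can also be read as a gap to the method that built the geometries. Spelled out that way, set against B3LYP-D3(BJ)/def2-SVP, M06-2X/6-31G(d)//B3LYP-D3(BJ)/def2-SVP lowers the barrier, counted from the reactant at its lowest located minimum, by 2.2 kcal/mol, both in electronic energy in the gas phase. In the same way, set against B3LYP-D3(BJ)/def2-SVP, M06-2X/6-311+G(d,p)//B3LYP-D3(BJ)/def2-SVP lowers the barrier, counted from the reactant at its lowest located minimum, by 1.3 kcal/mol, both in electronic energy in the gas phase. Likewise, set against B3LYP-D3(BJ)/def2-SVP, M06-2X/def2-TZVP//B3LYP-D3(BJ)/def2-SVP lowers the barrier, counted from the reactant at its lowest located minimum, by 1.4 kcal/mol, both in electronic energy in the gas phase.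

Last comes the medium. What does a continuum solvent around the molecule do to the count? Going from the gas phase to a conductor-like polarizable continuum model of acetonitrile at B3LYP-D3(BJ)/def2-SVP, in electronic energy, moves the barrier, counted from the reactant at its lowest located minimum, by 0.2 kcal/mol, which counts as about the same, and going from the gas phase to the SMD (solvation model based on density) continuum model of acetonitrile at B3LYP-D3(BJ)/def2-SVP, in electronic energy, moves the barrier, counted from the reactant at its lowest located minimum, by 0.1 kcal/mol, which counts as about the same. For the other solvent, going from the gas phase to a conductor-like polarizable continuum model of toluene at B3LYP-D3(BJ)/def2-SVP, in electronic energy, moves the barrier, counted from the reactant at its lowest located minimum, by 0.1 kcal/mol, which counts as about the same, and going from the gas phase to the SMD (solvation model based on density) continuum model of toluene at B3LYP-D3(BJ)/def2-SVP, in electronic energy, moves the barrier, counted from the reactant at its lowest located minimum, by 0.0 kcal/mol, which counts as about the same.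

Where does the step lead? It ends at `CB(C)[C@H]1C=CC(COC(C)=O)=C1`. The step has a reaction energy in electronic energy between the minima at the two ends of the path at B3LYP-D3(BJ)/def2-SVP in the gas phase that comes to 0.1 kcal/mol. It also has a reaction energy in electronic energy between the minima at the two ends of the path at ωB97M-V/def2-TZVP//B3LYP-D3(BJ)/def2-SVP in the gas phase that comes to -0.2 kcal/mol.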